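A: When people quote the barrier of this reaction, which number do they mean?

B: Let us begin with the structures as drawn, because the question belongs to a particular molecule pair: `FC(F)(F)O[c:6]1nc[cH:1][n:2][n:9]1.Clc1ccc(C[C:8]#[CH:7])cc1>>FC(F)(F)O[c:6]1nc[cH:1][cH:7][c:8]1Cc1ccc(Cl)cc1.[N:2]#[N:9]`. The six-membered ring holds three nitrogen atoms. C6 carries the trifluoromethoxy group and has N9 as a ring neighbour. Across the ring stands C1, which carries a hydrogen and has N2 as a ring neighbour. In the partner, C7 is the alkyne end with a hydrogen, while C8 carries a methylene group, and that methylene links it to the chlorophenyl ring. Reading the two sides against each other, C6-C8 and C1-C7 are new bonds, C6-N9 and N2-C1 are lost, and N2 and N9 depart as `N#N`. What remains is the new ring of `FC(F)(F)Oc1ncccc1Cc1ccc(Cl)cc1`.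

As drawn, from left to right, this step is a Diels-Alder reaction of a triazine or pyridazine with an alkyne in which dinitrogen leaves in the same kinetic step. From the saddle point the path followed at this level leads down to the aromatic ring and dinitrogen and passes the bicyclic adduct's geometry without stopping at a minimum.

Now to your question. One saddle point can carry several correct numbers, so we ask two things: how high is it, and high above what? One convention comes ahead of any energy: the setting, unless another is named: electronic energy, ωB97M-V/def2-TZVP//B3LYP-D3(BJ)/def2-SVP, the gas phase, with a barrier measured from the separated molecules. In that setting the calculation arrives at a barrier that comes to 22.6 kcal/mol in electronic energy above the separated molecules at ωB97M-V/def2-TZVP//B3LYP-D3(BJ)/def2-SVP in the gas phase.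

The two partners also form a complex, a minimum at the reactant end of the path, and this gives us a second starting point. Counted from there, the saddle point stands at a barrier that comes to 31.3 kcal/mol in electronic energy above the complex of the two partners at ωB97M-V/def2-TZVP//B3LYP-D3(BJ)/def2-SVP in the gas phase.

How far apart do the two zeros lie at the level of the geometry? Counted from the complex of the two partners the barrier in electronic energy at B3LYP-D3(BJ)/def2-SVP in the gas phase is 11.6 kcal/mol higher than counted from the separated molecules. The depth of the complex is no sharp number here: in a double-zeta basis close partners borrow each other's basis functions, and that lowers both the complex and the transition state by a few kcal/mol against the separated molecules.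

Next, keep the structures and change only the method. Level after level on the same structures (the saddle point and the minima on both sides, from B3LYP-D3(BJ)/def2-SVP), the barrier in electronic energy above the separated molecules in the gas phase reads 17.8 kcal/mol at B3LYP-D3(BJ)/def2-SVP, 20.1 kcal/mol at M06-2X/6-311+G(d,p), 19.7 kcal/mol at PBE0-D3(BJ)/def2-TZVP, 23.0 kcal/mol at ωB97X-D/6-311+G(d,p) and 22.6 kcal/mol at ωB97M-V/def2-TZVP.

Now take each method in turn against the level of the geometry. Going from B3LYP-D3(BJ)/def2-SVP to M06-2X/6-311+G(d,p)//B3LYP-D3(BJ)/def2-SVP, in electronic energy in the gas phase, raises the barrier, counted from the separated molecules, by 2.3 kcal/mol. Next, going from B3LYP-D3(BJ)/def2-SVP to PBE0-D3(BJ)/def2-TZVP//B3LYP-D3(BJ)/def2-SVP, in electronic energy in the gas phase, raises the barrier, counted from the separated molecules, by 1.9 kcal/mol. Then, going from B3LYP-D3(BJ)/def2-SVP to ωB97X-D/6-311+G(d,p)//B3LYP-D3(BJ)/def2-SVP, in electronic energy in the gas phase, raises the barrier, counted from the separated molecules, by 5.2 kcal/mol.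

Last comes the medium, with two continuum models for each of two solvents. The barrier, counted from the separated molecules, moves by 0.9 kcal/mol on the way from the gas phase into a conductor-like polarizable continuum model of acetonitrile, at B3LYP-D3(BJ)/def2-SVP, in electronic energy: the two values count as about the same. With the second model, the barrier, counted from the separated molecules, rises by 1.8 kcal/mol on the way from the gas phase into the SMD (solvation model based on density) continuum model of acetonitrile, at B3LYP-D3(BJ)/def2-SVP, in electronic energy. For the other solvent, the barrier, counted from the separated molecules, moves by 0.6 kcal/mol on the way from the gas phase into a conductor-like polarizable continuum model of toluene, at B3LYP-D3(BJ)/def2-SVP, in electronic energy: the two values count as about the same. With its second model, the barrier, counted from the separated molecules, rises by 2.3 kcal/mol on the way from the gas phase into the SMD (solvation model based on density) continuum model of toluene, at B3LYP-D3(BJ)/def2-SVP, in electronic energy.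

And where does the step lead?

The path has a -94.0 kcal/mol reaction energy in electronic energy between the minima at the two ends of the path at B3LYP-D3(BJ)/def2-SVP in the gas phase.

The step shows a -97.0 kcal/mol reaction energy in electronic energy between the minima at the two ends of the path at ωB97M-V/def2-TZVP//B3LYP-D3(BJ)/def2-SVP in the gas phase.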